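The reactant `CC[C@H:9]([C:3]#[CH:2])[OH:4]` is a small propargylic alcohol. C9 carries the hydroxyl oxygen O4, an ethyl group, one hydrogen and the alkyne carbon C3. C3 is triply bonded to C2, and C2 carries nothing but a hydrogen. In the product `CC[CH:9]=[C:3]=[CH:2][OH:4]` the hydroxyl group sits on C2, and the three carbons C9, C3 and C2 make up an allene.

Setting the two drawings side by side gives the bookkeeping. The bond C9-O4 breaks. The bond O4-C2 forms. The bond C3-C2 is drawn triple in the reactant and double in the product. C9-C3 rises to a double bond. The hydrogen on O4 stays on O4 in both drawings, so the hydroxyl group changes place as a whole. The reacting atoms C9, C3, C2 and O4 then close a ring of four atoms at the saddle point, with the oxygen bridging the two outer carbons.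

What would one guess from this alone? The forecaster reasoned that a four-centre shift without any catalyst should be costly, since the oxygen lone pairs were thought to interact poorly with the alkyne. It thought the ethyl group on C9 would help somewhat by supporting partial positive character on the carbon that gives up the oxygen, and it expected no such help from the hydrogen on C2. On geometry, the forecaster pictured the oxygen bridging almost evenly. It reasoned that the old bond would have to stretch a good deal while the new one was still weak at a like distance, so it expected the breaking bond to have come further than the forming one.

Now the saddle point itself. For the two carbon-oxygen contacts, O4-C2 at the transition state, 1.79 Å, and C9-O4, 1.80 Å, are about the same. For reference, the calculation gives a C9-O4 distance of 1.43 Å in the reactant as the data set optimised it and an O4-C2 distance of 1.39 Å in the product as the data set optimised it. On the forming bond, the blind forecast of 2.00 Å for O4-C2 at the transition state came out 0.21 Å too long. On the breaking bond, the forecast of 1.95 Å for C9-O4 came out 0.15 Å too long, which counts as a hit.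

How far has each bond come? A word on terms: by bond order is meant the Wiberg bond order in the IAO basis, by charge the IAO charge, at B3LYP-D3(BJ)/def2-SVP on the data set's geometries. The calculation gives O4-C2 with a bond order of 0.55 at the transition state and C9-O4 with a bond order of 0.58. Expressed as shares, O4-C2 has made 51% of its change in bond order, and C9-O4 has made 40% of its change in bond order. The blind forecast that C9-O4 would be further along than O4-C2 at the transition state is one that the numbers lean against: they put O4-C2 ahead, though not by enough on every measure for a firm call. The carbon chain shows C3-C2 with a bond order of 2.14 at the transition state and C9-C3 with a bond order of 1.18. As for where the saddle point stands between the two sides, this is a central transition state.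

Does C9 pick up positive charge? The calculation gives C9 with a charge of 0.10 e in the reactant as the data set optimised it, and then C9 with a charge of 0.14 e at the transition state.

That leaves the energies, and here the convention: barriers are counted from the reactant as the data set optimised it; unless something else is named they are given in electronic energy, in the gas phase, at B97-D3/def2-mSVP. The energies at B97-D3/def2-mSVP are those of the data set of Grambow, Pattanaik and Green; the set checked that the motion of the imaginary mode fits the bonds that change and reports no path followed down from the saddle point; bond orders, charges and any energy named at B3LYP-D3(BJ)/def2-SVP are ours, on the data set's geometries. The calculation gives a barrier of 58.7 kcal/mol in electronic energy at B97-D3/def2-mSVP in the gas phase (above the reactant as the data set optimised it). On that figure, the blind forecast of 54.0 kcal/mol for the barrier in electronic energy at B97-D3/def2-mSVP in the gas phase (above the reactant as the data set optimised it) came out 4.7 kcal/mol too low. With the other functional the calculation gives a barrier of 66.6 kcal/mol in electronic energy at B3LYP-D3(BJ)/def2-SVP//B97-D3/def2-mSVP in the gas phase (above the reactant as the data set optimised it). Comparing alcohol and allenol, the calculation gives a reaction energy of -6.2 kcal/mol in electronic energy at B97-D3/def2-mSVP in the gas phase (between the two sides as the data set optimised them). For the way back the calculation gives a 64.9 kcal/mol reverse barrier in electronic energy at B97-D3/def2-mSVP in the gas phase (above the product as the data set optimised it).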